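Start with the ring of six reacting atoms in which the bonds change, and read it from the step as drawn: `C[B:6](C)[O:8][CH:5]=[CH2:4].Fc1ccc([CH:1]=[O:2])cc1>>C[B:6](C)[O:2][C@@H:1](c1ccc(F)cc1)[CH2:4][CH:5]=[O:8]`. The step drawn here, read from left to right, is an aldol addition of a boron enolate to an aldehyde over a ring of six in which boron passes from the enolate's oxygen to the aldehyde's.

What do you have on the left? Two molecules. One is `[CH2:4]=[CH:5][O:8][B:6](C)C`, the boron enolate. In it, C4 is a methylene end with a double bond to C5, and C5 carries O8, which is bound to B6. Two methyl groups sit on B6. The other molecule is `[O:2]=[CH:1]c1ccc(F)cc1`, an aromatic aldehyde. Its carbonyl carbon C1 has a double bond to O2, and C1 also carries a hydrogen and a benzene ring with fluorine in the para position.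

And on the right? You have one molecule, `C[B:6](C)[O:2][C@H:1]([CH2:4][CH:5]=[O:8])c1ccc(F)cc1`. Which bonds are new? Two of them: C4-C1 forms, joining the enolate's methylene end to the aldehyde's carbon, and B6-O2 forms, which makes O2 the oxygen of a boron alkoxide. Which bond is gone? O8-B6 breaks. Now look at the double bonds of the left side. O2-C1 drops to a single bond, C4-C5 drops to a single bond, and C5-O8 rises to a double bond. C5 and O8 are now a new aldehyde group, and C4 is a methylene carbon in the chain. What about C1? On the product side it bears four different groups, and it is drawn with one configuration.

Both reaction energies are differences between the separate, relaxed molecules of the two sides, product side less reactant side; everything here is at B3LYP-D3(BJ)/def2-SVP in the gas phase, the geometries and harmonic frequencies too; in this class two molecules become one; for the free energies every species is an ideal gas at 1 atm and 298.15 K; the entropy term is minus the temperature times the change of entropy, product side less reactant side, a plus sign for entropy lost. This step has an electronic reaction energy of -23.4 kcal/mol; in free energy it stands at -8.7 kcal/mol: a correction of +14.7 kcal/mol. The entropy term, taken alone, is +12.4 kcal/mol: joining two molecules into one turns translation and rotation into vibration; the rest of the correction, +2.3 kcal/mol, is zero-point energy and thermal enthalpy. Taking every class together, over 30,148 computed steps in which two molecules become one, none larger than 28 non-hydrogen atoms, the median correction is +18.1 kcal/mol, four in five from +16.0 kcal/mol to +19.8 kcal/mol; a step of an unknown class can go by the rule by the count of molecules: add 18.1 kcal/mol to its electronic reaction energy, with a margin of 2.1 kcal/mol. That count is mostly of cycloadditions, though, and a whole class of any kind can lie outside its margin, often at about 15 kcal/mol. Taken by itself, this class has 70 counted steps with a median correction of +16.3 kcal/mol, and +15.0 kcal/mol to +16.9 kcal/mol holds four in five; this step lies under that range. The reaction energy in free energy of a further step of this class is estimated as its electronic reaction energy plus 16.3 kcal/mol, the margin being 1.3 kcal/mol, that range's farthest reach from its median, which covers at least four in five of the counted steps; neither margin says how accurate a reaction energy is at this level: each measures the spread of the correction. For this step the count of molecules alone leads to -5.3 kcal/mol, the calculation to -8.7 kcal/mol: a gap of 3.4 kcal/mol, outside the count's margin of 2.1 kcal/mol. With the class's median instead, -23.4 kcal/mol plus 16.3 kcal/mol makes -7.1 kcal/mol, 1.6 kcal/mol away from the computed -8.7 kcal/mol, outside the class's margin of 1.3 kcal/mol; here the class's rule comes nearer.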